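Let us put the step on the board: `CC[C:2]#[N+:9][CH-:4][C:6](C)=[O:5]>>CC[c:2]1[n:9][cH:4][c:6](C)[o:5]1`. The one bond that has to be made is C2-O5, and the drawing marks no bond as broken. C6-O5, drawn double on the left, drops to a single bond. C4-C6, drawn single on the left, gains double-bond character. C2-N9, drawn triple on the left, ends up as a bond of the ring. The chain runs from C2 through N9, C4 and C6 to O5, with a positive charge drawn on N9 and a negative charge on C4. The ethyl group stays on C2 and the methyl group stays on C6. The product is a five-membered ring with no formal charges.

The step drawn here, read from left to right, is a ring closure of a C-acyl nitrile ylide to an oxazole.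

How high is the climb to the saddle point? From which point do we count it? And how far does the number move when we change the level or the medium?

Energies are given in electronic energy at ωB97M-V/def2-TZVP//B3LYP-D3(BJ)/def2-SVP in the gas phase, unless something else is named, and a barrier is counted from the reactant at its lowest located minimum. For this molecule the calculation has a 0.7 kcal/mol barrier in electronic energy above the reactant at its lowest located minimum at ωB97M-V/def2-TZVP//B3LYP-D3(BJ)/def2-SVP in the gas phase.

Now the zero. One molecule closes on itself here, so the drawing offers no separated partners and no complex to choose between. The end of the path gives a starting point of its own. Taken that way, we have a 0.7 kcal/mol barrier in electronic energy above the minimum at the reactant end of the path at ωB97M-V/def2-TZVP//B3LYP-D3(BJ)/def2-SVP in the gas phase.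

Next we keep the geometries and change the level. Set side by side, the barrier in electronic energy above the reactant at its lowest located minimum in the gas phase, always with the saddle point and the minima on both sides as optimised at B3LYP-D3(BJ)/def2-SVP, comes to 1.6 kcal/mol at B3LYP-D3(BJ)/def2-SVP, 1.2 kcal/mol at B3LYP-D3(BJ)/6-31G(d), 1.8 kcal/mol at B3LYP-D3(BJ)/def2-TZVP, 1.9 kcal/mol at M06-2X/6-311+G(d,p) and 0.7 kcal/mol at ωB97M-V/def2-TZVP. We can also hold the alternatives one at a time against the level of the geometries. Take one of them: set against B3LYP-D3(BJ)/def2-SVP, B3LYP-D3(BJ)/def2-TZVP//B3LYP-D3(BJ)/def2-SVP moves the barrier, counted from the reactant at its lowest located minimum, by 0.2 kcal/mol, which counts as about the same, both in electronic energy in the gas phase. Then comes another comparison of that kind: set against B3LYP-D3(BJ)/def2-SVP, B3LYP-D3(BJ)/6-31G(d)//B3LYP-D3(BJ)/def2-SVP moves the barrier, counted from the reactant at its lowest located minimum, by 0.4 kcal/mol, which counts as about the same, both in electronic energy in the gas phase. The third one runs in the same form: set against B3LYP-D3(BJ)/def2-SVP, M06-2X/6-311+G(d,p)//B3LYP-D3(BJ)/def2-SVP moves the barrier, counted from the reactant at its lowest located minimum, by 0.4 kcal/mol, which counts as about the same, both in electronic energy in the gas phase.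

Four comparisons remain, and we take them one at a time. Going from the gas phase to a conductor-like polarizable continuum model of acetonitrile at B3LYP-D3(BJ)/def2-SVP, in electronic energy, raises the barrier, counted from the reactant at its lowest located minimum, by 1.1 kcal/mol. A second model sits beside it: going from the gas phase to the SMD (solvation model based on density) continuum model of acetonitrile at B3LYP-D3(BJ)/def2-SVP, in electronic energy, raises the barrier, counted from the reactant at its lowest located minimum, by 1.2 kcal/mol. Going from the gas phase to a conductor-like polarizable continuum model of toluene at B3LYP-D3(BJ)/def2-SVP, in electronic energy, moves the barrier, counted from the reactant at its lowest located minimum, by 0.6 kcal/mol, which counts as about the same. Its second model gives us one more entry for the board: going from the gas phase to the SMD (solvation model based on density) continuum model of toluene at B3LYP-D3(BJ)/def2-SVP, in electronic energy, moves the barrier, counted from the reactant at its lowest located minimum, by 1.0 kcal/mol, which counts as about the same.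

Where does the step lead, once the ring has closed? The step shows a -40.3 kcal/mol reaction energy in electronic energy between the minima at the two ends of the path at B3LYP-D3(BJ)/def2-SVP in the gas phase. The step also carries a -48.2 kcal/mol reaction energy in electronic energy between the minima at the two ends of the path at ωB97M-V/def2-TZVP//B3LYP-D3(BJ)/def2-SVP in the gas phase.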